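Bonds to make and break, by label, in `FC(F)(F)[C:2]([CH:7]=[CH2:6])=[O:3].C1C[CH:4]=[CH:1]O1>>FC(F)(F)[C:2]1=[CH:7][CH2:6][C@H:1]2OCC[C@H:4]2[O:3]1`: C6-C1 forms and O3-C4 forms, and the other four changes are changes of order in bonds that stay in place. As drawn, from left to right, this step is a hetero-Diels-Alder reaction of a heterodiene with an alkene.

The left-hand molecule is an open chain. Carbonyl carbon C2 carries O3 and a trifluoromethyl group, and it is joined to the vinyl group C7 and C6. The four reacting atoms of this partner run O3, C2, C7, C6, with a double bond at each end of that chain and the single bond C7-C2 in the middle. C6 is a terminal carbon with two hydrogens; C7 has one hydrogen.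

The right-hand molecule is a five-membered cyclic enol ether: a ring oxygen, two methylene carbons, and C1 and C4 joined by the ring's one double bond. C1 bears the ring oxygen and one hydrogen; C4 bears a ring methylene and one hydrogen. The drawing pairs C6 with the oxygen-bearing C1, and O3 with C4.

In the open chain, C2-O3 drops to a single bond, C6-C7 drops to a single bond and C7-C2 rises to a double bond. In the ring partner, C1-C4 drops to a single bond.

New in the product is a six-membered ring of O3, C2, C7, C6, C1 and C4, fused to the five-membered ring along C1-C4. The trifluoromethyl group stays on C2, and C1 and C4 are drawn as stereocentres.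

Counted from the separated molecules: electronic energies, gas phase, geometries from B3LYP-D3(BJ)/def2-SVP throughout. 13.0 kcal/mol at B3LYP-D3(BJ)/def2-SVP, 20.6 kcal/mol at ωB97M-V/def2-TZVP: this step's barrier moves by +7.6 kcal/mol between the two. Among the 153 steps of its class computed alike the median move is +7.1 kcal/mol; between +6.2 kcal/mol and +8.0 kcal/mol lie eight of ten: this step lies inside that span. For a next step of this class computed alike: add the class's median to the barrier at B3LYP-D3(BJ)/def2-SVP and allow for 0.9 kcal/mol: so near the sum came to the barrier at ωB97M-V/def2-TZVP in eight of ten or more of these steps. This step's own sum, 20.1 kcal/mol, misses its barrier at ωB97M-V/def2-TZVP by 0.5 kcal/mol: within the allowance.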